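Bonds to make and break in `C[C:8](=[CH2:7])[C:4](C1CCC1)=[N+:6]=[N-:3]>>C[C:8]1=[C:4](C2CCC2)[N:6]=[N:3][CH2:7]1`, labels as drawn. The step drawn here, read from left to right, is a 1,5-electrocyclisation of a vinyldiazo compound to a 3H-pyrazole. On the left stands an open chain: the methylene end C7 is double-bonded to C8, C8 is singly bonded to C4, and C4 is double-bonded to N6, which is double-bonded to the terminal N3. N6 carries a formal plus charge and N3 a formal minus charge. On the right stands a neutral ring of five atoms, C7, C8, C4, N6 and N3, with both formal charges gone. One bond forms: C7-N3, the new bond that closes the ring between the methylene end and the terminal nitrogen. Nothing breaks outright; the losses are on double bonds. C7-C8 drops to a single bond. C4-N6 drops to a single bond as well. C8-C4 rises to a double bond, and this double bond stands inside the ring. As for what sits at these atoms, C8 carries a methyl group, C4 a cyclobutyl group and C7 two hydrogens. Reaction energies are differences between the reactant and the product, each at its lowest located minimum; only the level of the energy changes: the geometries are those of B3LYP-D3(BJ)/def2-SVP; the comparison is of electronic energies in the gas phase. For this step the calculation gives a reaction energy of -12.3 kcal/mol at M06-2X/def2-TZVP and of -16.3 kcal/mol at ωB97M-V/def2-TZVP; that is a shift of -4.0 kcal/mol. For this class (97 counted steps), the median shift is -3.8 kcal/mol and eight of ten fall between -4.5 kcal/mol and -3.5 kcal/mol; this step is among those counted and lies inside that span. With a further step of this class in hand, take 3.8 kcal/mol off its reaction energy at M06-2X/def2-TZVP to estimate the one at ωB97M-V/def2-TZVP, usually to within 0.7 kcal/mol (how far the span above reaches from its median); that margin is on the change of level alone. Applied to this step, the rule turns -12.3 kcal/mol into -16.1 kcal/mol (less 3.8 kcal/mol), where ωB97M-V/def2-TZVP gives -16.3 kcal/mol, 0.2 kcal/mol away, inside the margin.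

How often such an estimate holds was counted on some computed cases of the class; for further cases it may hold less often.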